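Look at what sits on the reacting atoms in `[CH2:3]=[N+:9]=[N-:2].FC(F)[C:5]#[CH:4]>>FC(F)[C:5]1=[CH:4][N:2]=[N:9][CH2:3]1`. The alkyne carries a difluoromethyl group on C5 and a plain hydrogen on C4. The diazo partner has a methylene end, C3, then the positively charged central nitrogen N9, then the negatively charged terminal nitrogen N2. As drawn, C3 ends up on the carbon with the difluoromethyl group, and N2 ends up on the carbon with the hydrogen.

The step drawn here, read from left to right, is a 1,3-dipolar cycloaddition of a diazo compound to an alkyne.

Two bonds form, C3-C5 and N2-C4. The triple bond C5-C4 becomes a double bond, and C3-N9 drops to a single bond. The product is a five-membered ring of C3, N9, N2, C4 and C5. At the saddle point the reacting atoms form a ring of five atoms. The saddle point and the minima on both sides were optimised at B3LYP-D3(BJ)/def2-SVP, and every other level here is a single point on those geometries.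

How high is the barrier at each level? How far apart do the numbers lie for this one saddle point?

From here on, energies are given in electronic energy at B3LYP-D3(BJ)/def2-SVP in the gas phase and a barrier is counted from the separated molecules, unless something else is named. The calculation starts from a 7.1 kcal/mol barrier at B3LYP-D3(BJ)/def2-SVP in the gas phase, in electronic energy, above the separated molecules. Swap the basis set on the same geometries and the figure is a 5.8 kcal/mol barrier at B3LYP-D3(BJ)/6-31G(d)//B3LYP-D3(BJ)/def2-SVP in the gas phase, in electronic energy, above the separated molecules. Keep that basis set, swap the method, and the figure is an 8.1 kcal/mol barrier at M06-2X/6-31G(d)//B3LYP-D3(BJ)/def2-SVP in the gas phase, in electronic energy, above the separated molecules. The next functional brings an 8.3 kcal/mol barrier at PBE0-D3(BJ)/def2-TZVP//B3LYP-D3(BJ)/def2-SVP in the gas phase, in electronic energy, above the separated molecules. The final level in the set brings a 10.7 kcal/mol barrier at ωB97M-V/def2-TZVP//B3LYP-D3(BJ)/def2-SVP in the gas phase, in electronic energy, above the separated molecules.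

Now the far end of the step, the closed ring against the two starting molecules. The geometry's own level has a reaction energy of -58.7 kcal/mol at B3LYP-D3(BJ)/def2-SVP in the gas phase, in electronic energy, between the separate, relaxed molecules of the two sides. The basis set swap has a reaction energy of -62.9 kcal/mol at B3LYP-D3(BJ)/6-31G(d)//B3LYP-D3(BJ)/def2-SVP in the gas phase, in electronic energy, between the separate, relaxed molecules of the two sides. Next in the same order stands a reaction energy of -64.1 kcal/mol at M06-2X/6-31G(d)//B3LYP-D3(BJ)/def2-SVP in the gas phase, in electronic energy, between the separate, relaxed molecules of the two sides. After it comes a reaction energy of -64.4 kcal/mol at PBE0-D3(BJ)/def2-TZVP//B3LYP-D3(BJ)/def2-SVP in the gas phase, in electronic energy, between the separate, relaxed molecules of the two sides. The final entry is a reaction energy of -60.5 kcal/mol at ωB97M-V/def2-TZVP//B3LYP-D3(BJ)/def2-SVP in the gas phase, in electronic energy, between the separate, relaxed molecules of the two sides.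

Back to the barrier, and to what each change of level does to the number. For the basis set swap, set against B3LYP-D3(BJ)/def2-SVP, B3LYP-D3(BJ)/6-31G(d)//B3LYP-D3(BJ)/def2-SVP lowers the barrier, counted from the separated molecules, by 1.3 kcal/mol; both barriers are in electronic energy in the gas phase. For the next functional in line, set against B3LYP-D3(BJ)/def2-SVP, PBE0-D3(BJ)/def2-TZVP//B3LYP-D3(BJ)/def2-SVP raises the barrier, counted from the separated molecules, by 1.2 kcal/mol; both barriers are in electronic energy in the gas phase. And for the final level, set against B3LYP-D3(BJ)/def2-SVP, ωB97M-V/def2-TZVP//B3LYP-D3(BJ)/def2-SVP raises the barrier, counted from the separated molecules, by 3.6 kcal/mol; both barriers are in electronic energy in the gas phase.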